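`CC(C)O[C:6](=[O:8])[CH:4]=[C:9]=[O:10].CCC[CH:2]=[O:5]>>CCC[C@@H:2]1[O:8][C:6](OC(C)C)=[CH:4][C:9](=[O:10])[O:5]1`

`CC(C)O[C:6](=[O:8])[CH:4]=[C:9]=[O:10].CC(=O)OC[CH:2]=[O:5]>>CC(=O)OC[C@H:2]1[O:8][C:6](OC(C)C)=[CH:4][C:9](=[O:10])[O:5]1`

One class holds both reactions shown: taken from left to right as drawn, either one is a [4+2] cycloaddition of an alpha-oxoketene with a carbonyl compound to a 1,3-dioxin-4-one.

The propyl member and the acetoxymethyl member start from one and the same ketene, and the same bonds change in both. That ketene carries its isopropyl ester on C4: C4 is joined by a double bond to C9, which holds O10, and by a single bond to the ester carbon C6, which holds the carbonyl oxygen O8 and the isopropoxy group. Its partner on the left-hand side is an aldehyde, with C2 doubly bonded to O5. On the right-hand side of each reaction stands one molecule, with a six-membered ring. Read round that ring from C2, the atoms are O8, C6, C4, C9 and O5, and then C2 again. Two new bonds close it: O8-C2 forms and C9-O5 forms. Every pair of atoms bonded on the left-hand side is still bonded on the right-hand side. O8-C6 drops to a single bond, C4-C9 drops to a single bond, and C2-O5 drops to a single bond. C6-C4 rises to a double bond.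

The one group that is changed is the substituent on C2: a propyl group in the propyl member, an acetoxymethyl group in the acetoxymethyl member. On the left-hand side it sits on the aldehyde carbon; on the right-hand side it sits on the ring carbon C2, which now carries O8 and O5. On both sides it stands directly on an atom whose bonds change. In the acetoxymethyl member, the methylene carbon of the group is the atom joined to C2, and the acetate part lies beyond that carbon.

Reactants and products keep the structures optimised at B3LYP-D3(BJ)/def2-SVP, at whichever level their energy is computed; reaction energies are ranked with their signs, the more negative being the lower, and not ranked at 1.0 kcal/mol or less apart; for both members the reaction energy is taken between the separate, relaxed molecules of the two sides, right-hand side less left-hand side; the four reaction energies are electronic energies, computed for the gas phase.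

For the reaction energy at B3LYP-D3(BJ)/def2-SVP the calculation returns -19.6 kcal/mol for the propyl member and -22.9 kcal/mol for the acetoxymethyl member, so that the acetoxymethyl member lies 3.3 kcal/mol lower.

The reaction energies at ωB97M-V/def2-TZVP are -18.1 kcal/mol (the propyl member) and -20.3 kcal/mol (the acetoxymethyl member); the difference comes to 2.2 kcal/mol, and the lower value belongs to the acetoxymethyl member.

On paper, the acetoxymethyl member's reaction forwards and the propyl member's backwards add up to an exchange, whose energy is the acetoxymethyl member's reaction energy less the propyl member's.

The step from B3LYP-D3(BJ)/def2-SVP to ωB97M-V/def2-TZVP changes the reaction energy of the propyl member by +1.5 kcal/mol and that of the acetoxymethyl member by +2.6 kcal/mol; the difference was -3.3 kcal/mol and becomes -2.2 kcal/mol: a change of 1.1 kcal/mol.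

Within the class (824 counted pairs from 468 reactions), one reaction energy shifts by 1.3 kcal/mol and a pair's difference by 0.6 kcal/mol (median sizes); in eight pairs out of ten the difference changes by 1.4 kcal/mol at most; for the 551 pairs that can be ranked at B3LYP-D3(BJ)/def2-SVP, the ranking at ωB97M-V/def2-TZVP is the same in 472, reversed in 1 and too close to call in 78; this pair was itself counted.

Looking ahead to the next pair of this class, take the difference at ωB97M-V/def2-TZVP to be its value at B3LYP-D3(BJ)/def2-SVP: within 1.4 kcal/mol of that value eight times out of ten; of the 551 ranked pairs the ranking survives in 472; one reaction energy alone shifts by 1.3 kcal/mol in the median, at least double the 0.6 kcal/mol of a difference; whether either level is right in itself, these counts do not say.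

This pair's own difference changes by 1.1 kcal/mol between the two settings, within the rule's 1.4 kcal/mol; and the acetoxymethyl member keeps the lower reaction energy from B3LYP-D3(BJ)/def2-SVP to ωB97M-V/def2-TZVP.

How often such an estimate holds was counted on some computed cases of the class; for further cases it may hold less often.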